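Study note on one hydrogen shift. The forecaster had the drawn reaction, the bonds that change, the level, the medium and the question. It had no number from the calculation, so every number below was hidden from it.

The reaction as drawn: `CC(C)O[CH2:10]/[CH:7]=[CH:6]\[CH:3]=[CH:5]/[CH:4]=[CH2:1]>>CC(C)O/[CH:10]=[CH:7]/[CH:6]=[CH:3]\[CH:5]=[CH:4]/[CH3:1]`.

Reading the left side: C10 carries the isopropoxy oxygen and H10, and an open chain runs from C10 through C7, C6, C3, C5 and C4 to the methylene end C1. The double bonds stand at C7-C6, C3-C5 and C4-C1. On the right side, the former H10 sits on C1, which has become a methyl carbon, and the oxygen is still on C10. So H10-C10 breaks and H10-C1 forms. C10-C7, C6-C3 and C5-C4 rise to double bonds, while C7-C6, C3-C5 and C4-C1 drop to single bonds. The isopropyl group stays out of all of this.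

The step drawn here, read from left to right, is a [1,7]-sigmatropic hydrogen shift.

Now the forecast, kept to the reasoning behind its guesses. The forecaster reasoned that the chain would coil into a helix to bring C1 and C10 close. The forecaster assumed that the internal double bonds as drawn would already suit that coil, so the cost should be only a few rotations about single bonds. The forecaster argued that the oxygen on C10 would donate into the developing pi system and lower the barrier. It also reasoned that the product would gain from the oxygen conjugating with the triene, and that this should lower the barrier further. The helix should raise it slightly. The forecaster judged that its barrier estimate should come from the balance of these effects. For a hydrogen passing between two carbons, it expected two partial bonds of similar length and a central transition state. It expected the breaking bond to C10 to be a little shorter than the forming bond to C1.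

Now to the calculation, starting with where the hydrogen stands. The walk along the path starts from H10-C10 measuring 1.11 Å at the reactant end of the path. The optimised structure then has H10-C10 measuring 1.34 Å at the transition state. The forecast of 1.40 Å for H10-C10 came out 0.06 Å too long, which counts as a hit.

Next, the carbon that receives the hydrogen. The same structure has H10-C1 measuring 1.41 Å. For the arriving side, the forecast of 1.47 Å for H10-C1 came out 0.06 Å too long, which counts as a hit. H10-C1 at the transition state, 1.41 Å, is longer than H10-C10, 1.34 Å. The product end then has H10-C1 measuring 1.11 Å at the product end of the path.

Lengths alone leave open how much bonding each partner keeps, so bond orders come next. The bond orders are of Wiberg's kind, in the IAO basis and the charges are IAO charges, at B3LYP-D3(BJ)/def2-SVP. The two bonds to the migrating hydrogen show H10-C10 with a bond order of 0.49 at the transition state and H10-C1 with a bond order of 0.42. Among the bonds drawn double on the right, the calculation has C10-C7 with a bond order of 1.26, C6-C3 with a bond order of 1.37 and C5-C4 with a bond order of 1.41. Among those drawn double on the left, it has C7-C6 with a bond order of 1.51, C3-C5 with a bond order of 1.45 and C4-C1 with a bond order of 1.40.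

How far have the two bonds to H10 come? H10-C10 has covered 47% of the way to its product bond order, and H10-C1 has covered 43% of the way to its product bond order. The two forming and breaking bonds have made 45% of their change in bond order on average. As for the look of the transition state, the blind forecast that the transition state would be central holds: this is a central transition state. H10-C10 and H10-C1 are about equally far along at the transition state. Over the whole route, the path runs in one stage.

What does the motion across the top look like? The optimised structure has a single imaginary frequency of 1381i cm-1. H10-C1 makes up 52% of the stretching of the two forming and breaking bonds in the imaginary mode, and H10-C10 makes up 48% of the stretching of the two forming and breaking bonds in the imaginary mode.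

Energies come last in these notes. Unless something else is named, an energy here is an electronic energy at ωB97M-V/def2-TZVP on geometries from B3LYP-D3(BJ)/def2-SVP in the gas phase, and a barrier is counted from the reactant at its lowest located minimum. Between the two ends of the step, the calculation gives a reaction energy of -7.7 kcal/mol in electronic energy between the separate, relaxed molecules of the two sides at ωB97M-V/def2-TZVP//B3LYP-D3(BJ)/def2-SVP in the gas phase.

That leaves the height of the climb, taken across the functionals. The barrier in electronic energy above the reactant at its lowest located minimum in the gas phase, always with the saddle point and the minima on both sides as optimised at B3LYP-D3(BJ)/def2-SVP, comes to 19.0 kcal/mol at B3LYP-D3(BJ)/def2-SVP, 21.7 kcal/mol at B3LYP-D3(BJ)/def2-TZVP, 23.2 kcal/mol at M06-2X/6-31G(d), 17.1 kcal/mol at PBE0-D3(BJ)/def2-SVP and 26.1 kcal/mol at ωB97M-V/def2-TZVP. The blind forecast of 22.0 kcal/mol for the barrier in electronic energy above the reactant at its lowest located minimum at ωB97M-V/def2-TZVP//B3LYP-D3(BJ)/def2-SVP in the gas phase came out 4.1 kcal/mol too low.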